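`CC/[N:5]=[C:3](\C)[O:8][C:6](=O)C(OC)OC`

N5 carries an ethyl group and is double-bonded to C3. C3 also carries a methyl group and O8, and O8 links it to C6, a carbonyl carbon. The carbon next to C6 bears two methoxy groups. The step as drawn is `CC/[N:5]=[C:3](\C)[O:8][C:6](=O)C(OC)OC>>CC[N:5]([C:3](C)=[O:8])[C:6](=O)C(OC)OC`. N5-C6 forms and O8-C6 breaks. C3-O8 rises to a double bond, and C3-N5 drops to a single bond. As drawn, from left to right, this step is a Mumm rearrangement.

What should the structures lead one to expect? The forecaster reasoned that the two methoxy groups would make C6 a better electrophile than a plain acetyl carbon, and that this would ease the barrier. The ethyl group should keep N5 nucleophilic. The forecaster judged N5 only moderately basic. The forecaster pictured N5, C3, O8 and C6 joined in one cyclic saddle point, and it expected this geometry to cost energy. These costs were expected to outweigh the help from the methoxy groups.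

The forecaster expected the product to lie clearly below the reactant. The forecaster reasoned that the new carbonyl group and the N5 lone pair shared between two carbonyl groups would outweigh the lost conjugation.

How high is the saddle point? Unless something else is named, an energy here is an electronic energy at ωB97M-V/def2-TZVP on geometries from B3LYP-D3(BJ)/def2-SVP in the gas phase and a barrier is counted from the reactant at its lowest located minimum. The calculation finds a barrier that comes to 16.4 kcal/mol above the reactant at its lowest located minimum, in electronic energy at ωB97M-V/def2-TZVP//B3LYP-D3(BJ)/def2-SVP in the gas phase. The blind forecast of 26.0 kcal/mol for the barrier in electronic energy above the reactant at its lowest located minimum at ωB97M-V/def2-TZVP//B3LYP-D3(BJ)/def2-SVP in the gas phase lies 9.6 kcal/mol over the calculated value.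

What happens to this height as the kind of energy changes? Zero-point energy comes next, with a barrier that comes to 15.8 kcal/mol above the reactant at its lowest located minimum, in electronic energy with zero-point energy at ωB97M-V/def2-TZVP//B3LYP-D3(BJ)/def2-SVP in the gas phase.

The enthalpy of activation is the heat content of the saddle point minus that of the reactant, with zero-point and thermal energy counted in at constant pressure. For this step the computed value is a barrier that comes to 15.5 kcal/mol above the reactant at its lowest located minimum, in enthalpy at ωB97M-V/def2-TZVP//B3LYP-D3(BJ)/def2-SVP in the gas phase.

Free energy in the harmonic treatment brings a barrier that comes to 17.3 kcal/mol above the reactant at its lowest located minimum, in free energy (harmonic, 1 atm) at ωB97M-V/def2-TZVP//B3LYP-D3(BJ)/def2-SVP in the gas phase. The other standard state shows a barrier that comes to 17.3 kcal/mol above the reactant at its lowest located minimum, in free energy (harmonic, 1 M) at ωB97M-V/def2-TZVP//B3LYP-D3(BJ)/def2-SVP in the gas phase. Treating the low modes after Grimme yields a barrier that comes to 16.6 kcal/mol above the reactant at its lowest located minimum, in free energy (low modes after Grimme, 1 atm) at ωB97M-V/def2-TZVP//B3LYP-D3(BJ)/def2-SVP in the gas phase. The molar standard state then has a barrier that comes to 16.6 kcal/mol above the reactant at its lowest located minimum, in free energy (low modes after Grimme, 1 M) at ωB97M-V/def2-TZVP//B3LYP-D3(BJ)/def2-SVP in the gas phase.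

Where does the step lead? The path ends with a reaction energy that comes to -18.3 kcal/mol between the minima at the two ends of the path, in electronic energy at ωB97M-V/def2-TZVP//B3LYP-D3(BJ)/def2-SVP in the gas phase. It also carries a reaction energy that comes to -20.5 kcal/mol between the minima at the two ends of the path, in electronic energy at B3LYP-D3(BJ)/def2-SVP in the gas phase. The two species show a reaction energy that comes to -19.0 kcal/mol between the reactant and the product, each at its lowest located minimum, in electronic energy at ωB97M-V/def2-TZVP//B3LYP-D3(BJ)/def2-SVP in the gas phase. For the overall change, the blind forecast of -13.0 kcal/mol for the reaction energy in electronic energy between the reactant and the product, each at its lowest located minimum at ωB97M-V/def2-TZVP//B3LYP-D3(BJ)/def2-SVP in the gas phase lies 6.0 kcal/mol over the calculated value.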